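`COC[N:9]=[N+:4]=[N-:1].O=[N+]([O-])[C:5]1=[CH:8]CCC1`

Start with the ring of five atoms, N9, N4, N1, C5 and C8, and see it in the reaction as drawn: `COC[N:9]=[N+:4]=[N-:1].O=[N+]([O-])[C:5]1=[CH:8]CCC1>>COC[N:9]1[N:4]=[N:1][C@@:5]2([N+](=O)[O-])CCC[C@@H:8]12`. The step drawn here, read from left to right, is a 1,3-dipolar cycloaddition of an azide to an alkene. Trust nothing until the atoms are placed. On the azide side, N9 carries the methoxymethyl group and is drawn with a double bond to N4, the atom with the formal positive charge; N4 has a double bond to N1, the atom with the formal negative charge. On the other side, C5 carries the nitro group and has a double bond to C8, and both carbons are members of one carbon ring, which stays intact in the drawing. Two bonds form, N9-C8 and N1-C5. C8-C5 drops to a single bond. N9-N4 drops to a single bond. The drawn product, `COC[N:9]1[N:4]=[N:1][C@@:5]2([N+](=O)[O-])CCC[C@@H:8]12`, keeps a double bond between N4 and N1, carries the nitro group on C5 and has a hydrogen on C8.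

The drawing leaves open what a sceptic asks next. How high is the barrier? Where does the transition state lie? What lengths do the new bonds have there? Each answer needs its terms stated: the level is B3LYP-D3(BJ)/def2-SVP in the gas phase and the energies are given in electronic energy, unless something else is named; a barrier is counted from the complex of the two partners. For the bonds, charges are IAO charges and bond orders are Wiberg bond orders in the IAO basis. The path has a single stage.

Where, then, does the transition state lie? The transition state comes at 42% of the stretch of the path in which the bonds change. And what do N9-C8 and N1-C5 look like at that place? 42% into the stretch of the path in which the bonds change, the electronic energy at B3LYP-D3(BJ)/def2-SVP in the gas phase stands at 15.1 kcal/mol above the complex of the two partners; N9-C8 is 2.07 Å long (bond order 0.37), N1-C5 is 2.25 Å long (0.28). How high is that barrier at each of the two levels? The calculation puts the climb at a 15.1 kcal/mol barrier at B3LYP-D3(BJ)/def2-SVP in the gas phase, in electronic energy, above the complex of the two partners. Right beside it stands a 19.0 kcal/mol barrier at ωB97M-V/def2-TZVP//B3LYP-D3(BJ)/def2-SVP in the gas phase, in electronic energy, above the complex of the two partners. Is this transition state early or late, judged by the forming bonds N9-C8 and N1-C5? Early or late is judged here by the bond orders: on average the two forming bonds have come 33% of their way at the transition state (early under 40%, late over 60%), which makes it early; the place on the way, in per cent of the stretch, is a second measure.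

Do N9-C8 and N1-C5 deserve the name of bonds further down the path? 97% into the stretch of the path in which the bonds change, the electronic energy at B3LYP-D3(BJ)/def2-SVP in the gas phase stands at 16.6 kcal/mol below the complex of the two partners; N9-C8 is 1.53 Å long (bond order 0.92), N1-C5 is 1.63 Å long (0.88). From the point at 97% of that stretch the energy has 6.3 kcal/mol yet to fall to the minimum at the product end of the path. The step as a whole carries a reaction energy of -22.9 kcal/mol at B3LYP-D3(BJ)/def2-SVP in the gas phase, in electronic energy, between the minima at the two ends of the path.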